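Which bonds change in this sulfur compound, and between which atoms? Start with the groups at the reacting atoms, as the drawing gives them: `C[S@+:2]([CH2:7][C:9](c1ccco1)=[CH2:8])[CH2-:5]>>C[S:2][CH2:5][CH2:8][C:9](c1ccco1)=[CH2:7]`. As drawn, from left to right, this step is a [2,3]-sigmatropic rearrangement of an allylic sulfonium or ammonium ylide.

On the left, S2 carries a formal positive charge and three carbon groups: a methyl group, the methylene carbon C5 with a formal negative charge, and the allylic methylene carbon C7. C7 is bonded to C9. C9 carries a furan ring, attached through the ring carbon next to the ring oxygen, and it is joined by a double bond to the terminal methylene carbon C8. The two formal charges sit on neighbouring atoms, S2 and C5, and the molecule as a whole is neutral. On the right stands a sulfide with no formal charges: S2 carries the methyl group and C5, C5 is bonded to C8, and C8 is bonded to C9, which carries the furan ring and the terminal methylene carbon C7. The new bond is C8-C5, between the carbon that bore the negative charge and the former alkene end. C7-S2, the bond from sulfur to the allylic carbon, is lost. C9-C7 rises to a double bond, and C8-C9 drops to a single bond.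

All energies are electronic energies in the gas phase; each reaction energy is taken between the reactant and the product, each at its lowest located minimum; the geometries come from B3LYP-D3(BJ)/def2-SVP and stay the same at both levels. For this step the calculation gives a reaction energy of -54.7 kcal/mol at B3LYP-D3(BJ)/def2-SVP and of -49.3 kcal/mol at B3LYP-D3(BJ)/def2-TZVP, a shift of +5.4 kcal/mol. Among the 67 steps counted for this class, the median shift is +5.5 kcal/mol and eight of ten fall between +1.5 kcal/mol and +6.6 kcal/mol; this step, not one of those counted, lies inside that span. For a further step in this class, add 5.5 kcal/mol to the value at B3LYP-D3(BJ)/def2-SVP, and the result estimates that step's reaction energy at B3LYP-D3(BJ)/def2-TZVP, allowing 4.0 kcal/mol (how far that span reaches from its median); what the margin covers is the shift's spread among the counted steps, not the error of either level; a margin of more than half the median (4.0 kcal/mol on 5.5 kcal/mol) leaves the sign of the shift settled in eight cases of ten and its size open between +1.5 kcal/mol and +6.6 kcal/mol: what carries over is which way, not how far. This step by the rule: -54.7 kcal/mol plus 5.5 kcal/mol comes to -49.2 kcal/mol; the value computed at B3LYP-D3(BJ)/def2-TZVP is -49.3 kcal/mol; the two values lie 0.1 kcal/mol apart, inside the margin; the rule aside, 5.4 kcal/mol separates the value at B3LYP-D3(BJ)/def2-SVP from the value at B3LYP-D3(BJ)/def2-TZVP.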